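`O=[C:6]1[CH2:7][C@@:5](c2ccco2)(C(F)(F)F)[O:2]1`

On C5 of the reactant in `O=[C:6]1[CH2:7][C@@:5](c2ccco2)(C(F)(F)F)[O:2]1>>O=[C:6]=[CH2:7].FC(F)(F)[C:5](c1ccco1)=[O:2]` sit a trifluoromethyl group and a furan ring, the latter joined through the carbon next to its ring oxygen. As drawn, from left to right, this step is a [2+2] cycloreversion of a beta-lactone to a ketene and a carbonyl compound.

The reactant `O=[C:6]1[CH2:7][C@@:5](c2ccco2)(C(F)(F)F)[O:2]1` contains a four-membered ring made up of O2, C6, C7 and C5. Besides its two substituents, C5 bears the ring oxygen O2 and the ring methylene C7, and this makes it a quaternary carbon and the one stereocentre of the molecule. The neighbouring C7 carries two hydrogens and no further substituent. On the other side of the ring, O2 links C5 to C6, the carbonyl carbon of the lactone, whose exocyclic oxygen is drawn doubly bonded on both sides of the equation. The furan ring and the trifluoromethyl group are also drawn unchanged, and both stand on C5, with neither attached to C6 or C7.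

Each of the four ring bonds changes. C7-C5 breaks, and O2-C6 breaks. C7-C6 rises to a double bond, and C5-O2 rises to a double bond. One molecule thus gives two, and the four-membered ring is gone. In the ketene `[CH2:7]=[C:6]=O`, C6 now bears two double bonds, one to C7 and one to its oxygen, and C7 is a methylene end. In the ketone `[O:2]=[C:5](c1ccco1)C(F)(F)F`, C5 is a new carbonyl carbon that bears O2, the furan ring and the trifluoromethyl group, and it is no longer a stereocentre.

Both barriers are electronic energies in the gas phase, counted from the reactant at its lowest located minimum, on geometries from B3LYP-D3(BJ)/def2-SVP. Between B3LYP/def2-SVP and B3LYP-D3(BJ)/def2-SVP this step's barrier moves by -0.6 kcal/mol: from 50.7 kcal/mol to 50.1 kcal/mol. Its class, 164 steps computed alike, has a median of -0.6 kcal/mol for that change, with eight of ten from -1.1 kcal/mol to 0.0 kcal/mol: this step lies inside that span. In eight of ten or more of these steps the class's median, added to the barrier at B3LYP/def2-SVP, gave the barrier at B3LYP-D3(BJ)/def2-SVP to within 0.6 kcal/mol: on a next step of the class computed alike allow for that much. On this step itself 50.7 kcal/mol with the median added gives 50.1 kcal/mol, 0.0 kcal/mol from the 50.1 kcal/mol at B3LYP-D3(BJ)/def2-SVP: within that allowance; with nothing added the two barriers lie 0.6 kcal/mol apart; this step is one of the 164 steps counted. With the geometries unchanged, a better level, ωB97M-V/def2-TZVP, gives this step a barrier of 58.8 kcal/mol.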